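`CC(C)O[C:7](=[O:10])[CH:1]=[C:9]=[O:3].FC(F)(F)[C:8]#[CH:5]`

The ester group with its isopropyl oxygen sits on C7, and C7 also carries the carbonyl oxygen O10. Next to C7 stands C1, a carbon with one hydrogen, and C1 is joined to C9, the middle ketene carbon that holds O3. On the alkyne the trifluoromethyl group sits on C8, while C5 is the bare end with its hydrogen. The step as drawn runs `CC(C)O[C:7](=[O:10])[CH:1]=[C:9]=[O:3].FC(F)(F)[C:8]#[CH:5]>>CC(C)O[c:7]1[o:10][cH:5][c:8](C(F)(F)F)[c:9](=[O:3])[cH:1]1`. The step drawn here, read from left to right, is a [4+2] cycloaddition of an alpha-oxoketene with an alkyne to a 4H-pyran-4-one. Two bonds form, O10-C5 and C9-C8. The product has a six-membered ring with one oxygen in it.

The forecaster reasoned that the strongest interaction would be the electrophilic ketene carbon C9 engaging the alkyne. It expected C9-C8 to change before O10-C5. The forecaster pictured one stage with one transition state and no intermediate. That transition state should lie centrally on the path, with the carbon-carbon bond partly formed and the carbon-oxygen bond still long. The forecaster judged the alkyne a less willing partner than an alkene. It reasoned that the reactive ketene and the electron-poor alkyne would still be a good match (probably a mistake, since an alpha-oxoketene is itself electron-poor and prefers electron-rich partners), and the barrier should come from weighing those two.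

Now to the calculation. Barriers are counted from the complex of the two partners; unless something else is named they are given in electronic energy, in the gas phase, at B3LYP-D3(BJ)/def2-SVP. Charges are IAO charges and bond orders are Wiberg bond orders in the IAO basis. Take the atom pairs O10 and C5, C9 and C8: at 3% of the stretch of the path in which the bonds change the electronic energy at B3LYP-D3(BJ)/def2-SVP in the gas phase is 16.2 kcal/mol above the complex of the two partners, with O10-C5 at 2.31 Å (bond order 0.07), C9-C8 at 2.61 Å (0.05).

Where does the transition state lie? The transition state comes at 38% of the stretch of the path in which the bonds change. As for its place on the path, the blind forecast that the transition state would be central does not hold: judged by how far the bond changes have come at the transition state, 24% on average (under 40% early, over 60% late), the transition state is early; the per cent of the stretch says where it lies on the way, which is another measure. For the climb to this point the calculation offers a barrier in electronic energy above the complex of the two partners at ωB97M-V/def2-TZVP//B3LYP-D3(BJ)/def2-SVP in the gas phase that comes to 28.8 kcal/mol. Beside it stands a barrier in electronic energy above the complex of the two partners at B3LYP-D3(BJ)/def2-SVP in the gas phase that comes to 22.6 kcal/mol. The blind forecast of 22.0 kcal/mol for the barrier in electronic energy above the complex of the two partners at B3LYP-D3(BJ)/def2-SVP in the gas phase lies 0.6 kcal/mol under the calculated value and counts as a hit.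

How do O10-C5 and C9-C8 compare at the transition state? C9-C8 and O10-C5 are about equally far along at the transition state. The two bonds are thus more evenly formed there than in the forecast, which had the carbon-oxygen bond lagging. Along the path, C9-C8 reaches half of its change at 56% of the stretch of the path in which the bonds change, and O10-C5 reaches half of its change at 58% of that stretch. Concerning the sequence of the two bonds, the blind forecast that C9-C8 would change before O10-C5 along the path stays open: the calculation does not settle it. The forecast that the path would run in one stage holds: along the path the bonds change in one stage.

Look again at C9 and C8, and at O10 and C5: at 50% of the stretch of the path in which the bonds change the electronic energy at B3LYP-D3(BJ)/def2-SVP in the gas phase is 20.6 kcal/mol above the complex of the two partners, with O10-C5 at 1.96 Å (bond order 0.41), C9-C8 at 2.06 Å (0.41). At 50% of that stretch the path is not yet at its end: the energy there lies 67.9 kcal/mol above the minimum at the product end of the path. The step comes with a -47.3 kcal/mol reaction energy in electronic energy between the minima at the two ends of the path at B3LYP-D3(BJ)/def2-SVP in the gas phase.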